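Start from the drawn structures. The first partner, `C[N:2]1C[CH:9]1[OH:1]`, is a ring of three atoms made of N2, a methylene carbon and C9. N2 carries a methyl group, and C9 carries the hydroxyl group made of O1 and H1. The second partner, `[H]/[N:4]=[N:5]\[H]`, is a diazene: N4 and N5 are joined by a double bond and each bears one hydrogen. The product is `C[N:2](C[CH:9]=[O:1])[NH:5][NH2:4]`.

Which bonds must change? Comparing the two sides, N4-H1 forms and N2-N5 forms, while O1-H1 breaks and N2-C9 breaks. C9-O1 rises to a double bond, which leaves an aldehyde group at C9, and N5-N4 drops to a single bond. At the transition state the reacting atoms form a ring of six atoms.

What would one expect from the structures alone? The forecaster reasoned that the lone pair on N2 should be the most reactive site. It reasoned that N4 would become a good acceptor for H1 only once the attack at N5 had pushed electron density through the diazene. The N2-N5 bond was therefore expected to change before O1-H1, so that the path would run in two stages through one saddle point. The forecaster pictured a transition state lying centrally on the way. On the height of the barrier, the forecaster argued that ring opening, the new carbonyl group and the new hydrazine should all push the reaction forward. It thought that attack on a weakly electrophilic nitrogen, making an inherently weak bond, would still cost real energy.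

Two conventions come before any number. For the energies, what follows is electronic energy at B3LYP-D3(BJ)/def2-SVP in the gas phase wherever nothing else is named, with each barrier counted from the complex of the two partners. For the bonds, the bond orders are of Wiberg's kind, in the IAO basis.

Where do the atoms stand near the top of the path? The thing to look at is H1 between O1 and N4, and next to it the contact between N2 and N5. In the calculation, 24% into the stretch of the path in which the bonds change, the electronic energy at B3LYP-D3(BJ)/def2-SVP in the gas phase stands at 28.4 kcal/mol above the complex of the two partners; N4-H1 is 1.25 Å long (bond order 0.48), N2-N5 is 1.95 Å long (0.41), O1-H1 is 1.25 Å long (0.41), N2-C9 is 1.55 Å long (0.79). As to the summit itself, the transition state comes at 27% of the stretch of the path in which the bonds change.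

How high is that summit? The optimised saddle point corresponds to a barrier in electronic energy above the complex of the two partners at B3LYP-D3(BJ)/def2-SVP in the gas phase that comes to 29.2 kcal/mol. A single-point energy on the same geometry yields a barrier in electronic energy above the complex of the two partners at ωB97M-V/def2-TZVP//B3LYP-D3(BJ)/def2-SVP in the gas phase that comes to 37.2 kcal/mol. On the height, the blind forecast of 28.0 kcal/mol for the barrier in electronic energy above the complex of the two partners at B3LYP-D3(BJ)/def2-SVP in the gas phase came out 1.2 kcal/mol too low, which counts as a hit.

Where on the way does the saddle point lie, judged by the bonds? The blind forecast that the transition state would be central holds: judged by how far the bond changes have come, the transition state is central.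

Do the two bonds to H1 change one by one? For the transfer of the hydrogen, along the path O1-H1 and N4-H1 change together. The ring bond is a separate matter: along the path N2-C9 lags behind O1-H1. Concerning the sequence of the new nitrogen-nitrogen bond and the hydroxyl bond, the blind forecast that N2-N5 would change before O1-H1 along the path stays open: the calculation does not settle it. Regarding the number of stages, the forecast that the path would run in two stages does not hold: along the path the bonds change in one stage.

What is left to look at near the product end? The ring bond between N2 and C9 is the one to watch there, along with the distance between O1 and H1. Computed for that end, 99% into the stretch of the path in which the bonds change, the electronic energy at B3LYP-D3(BJ)/def2-SVP in the gas phase stands at 7.1 kcal/mol below the complex of the two partners; N4-H1 is 1.02 Å long (bond order 0.88), N2-N5 is 1.50 Å long (0.92), O1-H1 is 2.10 Å long (0.03), N2-C9 is 2.48 Å long (0.07).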